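Exam question: in the step `CC[C@@H:4](C1CCC1)[C:6](=O)[N:2]=[N+:3]=[N-:5]>>CC[C@@H:4](C1CCC1)[N:2]=[C:6]=O.[N:3]#[N:5]`, which bonds change, where on the path does the transition state lie, and do the bonds change together or one after the other?

As drawn, from left to right, this step is a Curtius rearrangement.

At the reactant end of the path stands `CC[C@@H:4](C1CCC1)[C:6](=O)[N:2]=[N+:3]=[N-:5]`. Its carbon C4 carries one hydrogen, an ethyl group, a ring and the carbonyl carbon C6. That ring is a cyclobutane ring of four carbons. C6 holds a double bond to oxygen and a single bond to N2. N2 is the inner end of a chain of three nitrogens, N2, N3 and N5, drawn with a positive formal charge on N3 and a negative formal charge on N5.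

On the other side of the arrow stand two molecules. One is `CC[C@@H:4](C1CCC1)[N:2]=[C:6]=O`, in which C4 is bonded to N2, N2 is doubly bonded to C6, and C6 is doubly bonded to the oxygen. The other is `[N:3]#[N:5]`, made of N3 and N5 alone.

Setting the two sides against each other gives the list of changes. C4-N2 forms. C4-C6 breaks, and N2-N3 breaks. C6-N2 rises to a double bond. N3-N5, drawn as a double bond in the reactant, is a triple bond in the small molecule. So one bond forms, two bonds break and two bonds gain order. The ethyl group, the ring and the hydrogen stay on C4 in the drawing, and its new neighbour is N2 in place of C6.

The structures leave three things open. Where on the path does the transition state lie? How high is the barrier? And do the three bonds that are made or broken change together, or does one of them move ahead of the others?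

Following the path calls for energies and bond orders. What follows is electronic energy at B3LYP-D3(BJ)/def2-SVP in the gas phase wherever nothing else is named, with each barrier counted from the minimum at the reactant end of the path. By bond order is meant the Wiberg bond order in the IAO basis, by charge the IAO charge.

The three bonds to watch are C4-N2, C4-C6 and N2-N3, and their lengths and bond orders show where the atoms stand at each point. 3% into the stretch of the path in which the bonds change, the electronic energy at B3LYP-D3(BJ)/def2-SVP in the gas phase stands at 16.1 kcal/mol above the minimum at the reactant end of the path; C4-N2 is 2.38 Å long (bond order 0.02), C4-C6 is 1.54 Å long (0.92), N2-N3 is 1.43 Å long (1.19).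

Next comes the top of the climb. The transition state comes at 23% of the stretch of the path in which the bonds change, and judged by how far the bond changes have come, the transition state is early. For its height, the calculation gives a barrier in electronic energy above the minimum at the reactant end of the path at B3LYP-D3(BJ)/def2-SVP in the gas phase that comes to 33.5 kcal/mol. Beside that number stands a barrier in electronic energy above the minimum at the reactant end of the path at ωB97M-V/def2-TZVP//B3LYP-D3(BJ)/def2-SVP in the gas phase that comes to 25.8 kcal/mol.

The question of sequence comes next. Along the path the bonds change in one stage. Turning to the bond between the nitrogens, N2-N3 reaches half of its change at 16% of the stretch of the path in which the bonds change. Along the path C4-C6 lags behind N2-N3, and along the path C4-N2 lags behind N2-N3.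

The next place to look lies beyond the transition state, at C4 and its two neighbours C6 and N2, and at the gap between N2 and N3. How much bond order is left in C4-C6, and how much has C4-N2 gained? 74% into the stretch of the path in which the bonds change, the electronic energy at B3LYP-D3(BJ)/def2-SVP in the gas phase stands at 9.4 kcal/mol below the minimum at the reactant end of the path; C4-N2 is 1.73 Å long (bond order 0.70), C4-C6 is 2.02 Å long (0.14), N2-N3 is 2.53 Å long (0.01). The point at 74% of that stretch is not the path's end: its energy stands 38.1 kcal/mol above the minimum at the product end of the path. Overall, the step has a reaction energy in electronic energy between the minima at the two ends of the path at B3LYP-D3(BJ)/def2-SVP in the gas phase that comes to -47.5 kcal/mol. This step's reaction energy is better taken from ωB97M-V/def2-TZVP, which on the same geometries gives -55.4 kcal/mol.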